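`O=c1o[cH:8][cH:1][cH:9][c:3]1Cl.[CH:6]#[CH:7]>>O=C1O[C@@H:8]2[CH:1]=[CH:9][C@@:3]1(Cl)[CH:6]=[CH:7]2`

`O=c1o[cH:8][cH:1][cH:9][c:3]1Cl.c1csc([C:7]#[CH:6])c1>>O=C1O[C@H:8]2[CH:1]=[CH:9][C@:3]1(Cl)[CH:6]=[C:7]2c1cccs1`

Each of the two reactions drawn here, read from left to right, is a Diels-Alder reaction of a 2-pyrone with an alkyne.

The single change: the hydrogen on C7 of the alkyne in the hydrogen member is a 2-thienyl group in the 2-thienyl member, and everything else in the two drawings is identical. That group is a five-membered ring holding one sulfur. It is joined to C7 through the ring carbon next to the sulfur. C7 is itself a reacting atom, so the group sits directly on an atom that gains a bond. C6, the other alkyne carbon, carries a hydrogen in both members.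

The pyrone partner is common to both: a six-membered ring of five carbons and one oxygen, with a ring carbonyl next to that oxygen and a chlorine on the neighbouring carbon. Labels, going round: C3 bears the chlorine, then come C9, C1 and C8, and C8 is bonded to the ring oxygen. These four carbons are the diene, with C3 and C8 as its ends.

For both members, two bonds form, C3-C6 and C8-C7, and none breaks as drawn. C3-C9 and C1-C8 drop to single bonds, C9-C1 rises to a double bond, and C6-C7 goes from triple to double.

Each product is a bridged bicyclic lactone. C3 and C8 are the bridgeheads, linked by three bridges: the carbonyl carbon with the ester oxygen, C9-C1, and C6-C7. Chlorine remains on C3. In the 2-thienyl member's product the group stands on C7, a double-bond carbon bonded to bridgehead C8.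

All barriers here come from one level, B3LYP-D3(BJ)/def2-SVP, in the gas phase; a gap is called only where it is larger than 1.0 kcal/mol; both members' barriers are counted from the separated molecules; the geometries come from B3LYP-D3(BJ)/def2-SVP for both kinds of energy, the harmonic frequencies from the same level; 298.15 K and 1 atm, ideal gas, are the conditions of the free energies; two freely moving molecules have become one body at the saddle point, which trades translation and rotation for vibration, and the free energy counts this trade where the electronic energy does not.

In electronic energy the barrier is 17.9 kcal/mol for the hydrogen member and 18.2 kcal/mol for the 2-thienyl member; the gap, 0.3 kcal/mol, is too close to call.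

In free energy one finds a barrier of 29.5 kcal/mol for the hydrogen member and of 31.6 kcal/mol for the 2-thienyl member: the two lie 2.1 kcal/mol apart, and the hydrogen member has the lower barrier.

Between electronic energy and free energy the two barriers move by +11.6 kcal/mol (the hydrogen member) and +13.4 kcal/mol (the 2-thienyl member); with its sign, as the 2-thienyl member's barrier less the hydrogen member's, the gap reads +0.3 kcal/mol and then +2.1 kcal/mol: a move of 1.8 kcal/mol.

With 533 pairs of 315 reactions of this class counted, the same change of the kind of energy moves a barrier by 13.3 kcal/mol in the median and a pair's gap by 0.6 kcal/mol, sizes without sign; eight of ten gaps move by 1.9 kcal/mol or less; the order that is called in electronic energy, in 344 pairs, stands in free energy in 265, is turned round in 4 and is too close to call in 75; this pair is among those counted.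

When a further pair of the class is taken up, the estimate of the gap in free energy is the gap in electronic energy, to within 1.9 kcal/mol in eight cases of ten; against a gap's 0.6 kcal/mol, a barrier's own median move is 13.3 kcal/mol: twice as much or more; none of these numbers says how accurate the harmonic treatment is.

For this pair the gap's move is 1.8 kcal/mol: within the 1.9 kcal/mol of eight in ten; too close to call in electronic energy, the pair's order is called in free energy: the hydrogen member has the lower barrier.

How often such an estimate holds was counted on some computed cases of the class; for further cases it may hold less often.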